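Read from the drawn structures, the two reactions differ at one carbon. The molecule `S=Cc1ncco1` carries an oxazol-2-yl ring on the carbon of its carbon-sulfur double bond, joined through the ring carbon that lies between the ring's oxygen and its nitrogen. The molecule `C=S` carries a hydrogen in that place. These are the oxazol-2-yl member and the hydrogen member of the pair. Each meets the same three-atom molecule, `C#[N+][O-]`, drawn with a positive nitrogen between a carbon and a negative oxygen. With labels on the reacting atoms, the oxazol-2-yl member is `[CH:3]#[N+:4][O-:2].c1coc([CH:1]=[S:5])n1>>c1coc([C@@H:1]2[O:2][N:4]=[CH:3][S:5]2)n1`, and the hydrogen member is `[CH:3]#[N+:4][O-:2].[CH2:1]=[S:5]>>[CH:3]1=[N:4][O:2][CH2:1][S:5]1`. The numbering is the same in both. C3 bonds to S5 and O2 bonds to C1, so two bonds form and a five-membered ring closes. S5-C1 drops to a single bond, and C3-N4 goes from triple to double as drawn. The group that varies stands on C1, an atom that gains a bond.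

Three matters are open. What does a ring in place of a hydrogen on C1 do to the barrier? Does the change show at O2-C1 alone, the new bond on that carbon, or also at C3-S5, the new bond on its neighbour S5? And how evenly do the two new bonds form in each member?

Energies are given in electronic energy at ωB97M-V/def2-TZVP//B3LYP-D3(BJ)/def2-SVP in the gas phase, unless something else is named, and a barrier is counted from the separated molecules. The calculation finds that going from the hydrogen member to the oxazol-2-yl member raises the barrier in electronic energy above the separated molecules at ωB97M-V/def2-TZVP//B3LYP-D3(BJ)/def2-SVP in the gas phase by 1.8 kcal/mol, from 3.4 kcal/mol to 5.2 kcal/mol.

Now each transition state, bond by bond. The ring on C1 directs attention to O2-C1, the new bond at that very carbon. At the saddle point, O2-C1 at the transition state of the hydrogen member, 2.33 Å, is shorter than that bond at the transition state of the oxazol-2-yl member, 2.51 Å. The neighbouring new bond, C3-S5, joins S5 to the carbon of the three-atom molecule. At the saddle point, C3-S5 at the transition state of the hydrogen member, 2.46 Å, is longer than that bond at the transition state of the oxazol-2-yl member, 2.36 Å.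

Lengths are one measure and bond orders another. Bond orders are Wiberg bond orders in the IAO basis, at B3LYP-D3(BJ)/def2-SVP. In those terms, how far have the two forming bonds come? The mean share of their change in bond order that the two forming bonds have made at the transition state of the hydrogen member, 23%, and that at the transition state of the oxazol-2-yl member, 24%, are about the same. As for the place of the saddle point on the path, the transition state is early in both members. How evenly do the bond changes run across the two ends of the forming ring? The synchronicity at the transition state of the oxazol-2-yl member, 0.73, is smaller than that at the transition state of the hydrogen member, 0.94.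

Where does each step end, once the ring is closed? The reaction energy in electronic energy between the separate, relaxed molecules of the two sides at ωB97M-V/def2-TZVP//B3LYP-D3(BJ)/def2-SVP in the gas phase for the oxazol-2-yl member, -44.5 kcal/mol, is higher than that for the hydrogen member, -49.9 kcal/mol. A second pair of barriers stands beside the one already given: the barrier in electronic energy above the separated molecules at B3LYP-D3(BJ)/def2-SVP in the gas phase for the hydrogen member, 0.1 kcal/mol, is lower than that for the oxazol-2-yl member, 1.2 kcal/mol.

Does the C3-S5 distance at the transition state go along with the barrier in this pair?

In this pair the lower barrier in electronic energy above the separated molecules at ωB97M-V/def2-TZVP//B3LYP-D3(BJ)/def2-SVP in the gas phase goes with the longer C3-S5 distance at the transition state.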